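`Fc1c(F)c(F)c(/[C:3]([CH3:8])=[CH:6]/[CH:4]=[O:7])c(F)c1F`

The methyl carbon C8, which bears H8, is attached to C3, and C3 also carries a pentafluorophenyl ring. C3 is double-bonded to C6, C6 is joined to the aldehyde carbon C4, and C4 carries the carbonyl oxygen O7. The step as drawn is `Fc1c(F)c(F)c(/[C:3]([CH3:8])=[CH:6]/[CH:4]=[O:7])c(F)c1F>>Fc1c(F)c(F)c([C:3](=[CH2:8])/[CH:6]=[CH:4]\[OH:7])c(F)c1F`. The step drawn here, read from left to right, is a [1,5] sigmatropic shift of hydrogen from a methyl group, cis to the carbonyl group, to the oxygen of an enone or enal, giving a dienol. H8-C8 breaks and H8-O7 forms. C8-C3 rises to a double bond, C3-C6 drops to a single bond, C6-C4 rises to a double bond and C4-O7 drops to a single bond. On the right of the arrow, C8 is a terminal methylene carbon and O7 carries the former H8.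

From these structures one would expect a single cyclic transition state with H8 sitting between C8 and O7. Such a path should run in one stage. The forecaster reasoned that the main cost would lie in the stretched H8-C8 bond and in the loss of the carbonyl group. The forecaster judged that this cost would fix the height of the barrier. The forecaster argued that the enol should lie above the aldehyde, so the transition state should be late. The forecaster expected H8-C8 to change before H8-O7.

For what follows, the level is B3LYP-D3(BJ)/def2-SVP in the gas phase, the energies are given in electronic energy and a barrier is counted from the minimum at the reactant end of the path, unless something else is named. Throughout, bond orders are Wiberg bond orders in the IAO basis and charges are IAO charges. The atoms to look at are H8, C8 and O7. Once 5% of the stretch of the path in which the bonds change lies behind, the electronic energy at B3LYP-D3(BJ)/def2-SVP in the gas phase has come to 9.4 kcal/mol above the minimum at the reactant end of the path; H8-O7 measures 1.81 Å (bond order 0.05), H8-C8 measures 1.10 Å (0.87).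

Where does the transition state lie? The transition state lies at 43% of the stretch of the path in which the bonds change. The blind forecast that the transition state would be late does not hold: judged by how far the bond changes have come at the transition state, 53% on average (under 40% early, over 60% late), the transition state is central; the per cent of the stretch says where it lies on the way, which is another measure.

How high is this saddle point? The calculation finds a barrier that comes to 29.8 kcal/mol above the minimum at the reactant end of the path, in electronic energy at ωB97M-V/def2-TZVP//B3LYP-D3(BJ)/def2-SVP in the gas phase. The path itself has a barrier that comes to 27.0 kcal/mol above the minimum at the reactant end of the path, in electronic energy at B3LYP-D3(BJ)/def2-SVP in the gas phase. The blind forecast of 31.0 kcal/mol for the barrier in electronic energy above the minimum at the reactant end of the path at B3LYP-D3(BJ)/def2-SVP in the gas phase lies 4.0 kcal/mol over the calculated value.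

Do H8-C8 and H8-O7 change together or one after the other? H8-C8 has made half of its change by 41% of the stretch of the path in which the bonds change, and H8-O7 has made half of its change by 43% of that stretch. H8-C8 and H8-O7 are about equally far along at the transition state. On the sequence, the blind forecast that H8-C8 would change before H8-O7 along the path stays open: the calculation does not settle it. As for the course of the reaction, the forecast that the path would run in one stage holds: along the path the bonds change in one stage.

The bonds to look at next are H8-O7 and H8-C8. Once 96% of the stretch of the path in which the bonds change lies behind, the electronic energy at B3LYP-D3(BJ)/def2-SVP in the gas phase has come to 13.8 kcal/mol above the minimum at the reactant end of the path; H8-O7 measures 0.98 Å (bond order 0.77), H8-C8 measures 1.91 Å (0.06). The point at 96% of that stretch is not the path's end: its energy stands 3.9 kcal/mol above the minimum at the product end of the path. The step has a reaction energy that comes to 9.9 kcal/mol between the minima at the two ends of the path, in electronic energy at B3LYP-D3(BJ)/def2-SVP in the gas phase.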